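The bonds to be made and broken stand in `[H]/[N:2]=[C:6]1/[C:8](=O)O[CH:4]=[C:9]1C>>C[C:9]([CH:4]1O[C:8]1=O)=[C:6]=[NH:2]`: C8-C4 forms and C8-C6 breaks.

Steps of two public data sets, computed anew, with the same pattern of forming, breaking and order-changing bonds between the same elements make up its class.

What is the reactant? It is a five-membered cyclic ester. Its ring runs from C6 to C8, on to the ring oxygen, to C4, to C9 and back to C6. C8 is the carbonyl carbon of the ester group, bonded to the ring oxygen and to C6. C6 bears the imine nitrogen N2, and N2 carries one hydrogen. C4 bears the ring oxygen and one hydrogen. C9 bears a methyl group.

Which bonds change their order? C6-C9 is drawn single in the reactant and rises to a double bond. C9-C4 is drawn double in the reactant and drops to a single bond. C6-N2 is drawn double on both sides of the arrow.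

Does a hydrogen move? N2 bears its hydrogen on both sides, C4 bears its hydrogen on both sides, and the methyl group stays on C9.

Which atoms make up the ring at the saddle point? Four of the labelled atoms, C8, C4, C9 and C6, form a ring there, and C6-N2 lies outside it.

What is new in the product? The five-membered ring is gone. A three-membered ring of C4, C8 and the oxygen between them has taken its place, with the carbonyl group on C8. C9 now bears the methyl group and C4, and it is doubly bonded to C6. C6 bears nothing beyond its two double bonds, to C9 and to N2.

Both barriers are electronic energies in the gas phase, counted from the minimum at the reactant end of the path, on geometries from B3LYP-D3(BJ)/def2-SVP.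

From M06-2X/def2-TZVP to ωB97M-V/def2-TZVP this step's barrier goes from 89.4 kcal/mol to 89.8 kcal/mol: by +0.4 kcal/mol.

The 808 steps of its class computed alike show +0.4 kcal/mol in the median for that change, eight of ten between -1.1 kcal/mol and +2.2 kcal/mol: this step lies inside that span.

Between M06-2X/def2-TZVP and ωB97M-V/def2-TZVP the class's median move is small, +0.4 kcal/mol: on a next step of this class computed alike it is the allowance that counts: 1.8 kcal/mol around the barrier at M06-2X/def2-TZVP with the median added, as in eight of ten or more of these steps.

For this step the sum is 89.8 kcal/mol and the barrier at ωB97M-V/def2-TZVP 89.8 kcal/mol: 0.0 kcal/mol apart, within the allowance; with nothing added the two barriers lie 0.4 kcal/mol apart; this step is itself among the 808 steps counted.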